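Let us take this case slowly, and you start where you always start, with the drawings. The first partner is `Br[C:5]([CH:10]=[C:4]=[O:8])=[O:7]`. Look at what sits where: C5 carries a bromine and the carbonyl oxygen O7, and it is joined through the carbon C10, which bears one hydrogen, to C4, the carbon that is double-bonded both to C10 and to O8. The second partner is `FC(F)(F)[CH:1]=[O:2]`, an aldehyde whose carbon C1 bears a hydrogen and a trifluoromethyl group and is double-bonded to O2.

Now look at the product, `FC(F)(F)[C@H:1]1[O:7][C:5](Br)=[CH:10][C:4](=[O:8])[O:2]1`. What has been made? A six-membered ring. You can walk round it: C1, O7, C5, C10, C4, O2 and back again. Two bonds are new. O7-C1 forms, and C4-O2 forms. The rest is a reshuffling that the drawings show plainly. C5-C10 rises to a double bond. O7-C5 drops to a single bond, C10-C4 drops to a single bond, and C1-O2 drops to a single bond. The bromine stays on C5, the trifluoromethyl group stays on C1, and O8 stays outside the ring on C4.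

So what is open? Two ends of one molecule meet two ends of the other. Do the two new bonds close together or one after the other? Where on the path does the transition state lie? And how high is it?

To follow the bonds you need a yardstick: by bond order is meant the Wiberg bond order in the IAO basis, by charge the IAO charge. You also need a convention for energies: barriers are counted from the complex of the two partners; unless something else is named they are given in electronic energy, in the gas phase, at B3LYP-D3(BJ)/def2-SVP.

Begin at the reactant end and look at the two gaps that have to close, the one from the carbonyl oxygen O7 to the aldehyde carbon and the one from C4 to the aldehyde oxygen. 2% into the stretch of the path in which the bonds change, the electronic energy at B3LYP-D3(BJ)/def2-SVP in the gas phase stands at 3.4 kcal/mol above the complex of the two partners; O7-C1 is 2.30 Å long (bond order 0.08), C4-O2 is 2.47 Å long (0.05).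

What do you look at next? Keep your eye on the same two distances and the same two bond orders, and move on to the top of the profile. Where is that top? In the calculation, the transition state comes at 54% of the stretch of the path in which the bonds change. Here is how the molecule stands at that place: 54% into the stretch of the path in which the bonds change, the electronic energy at B3LYP-D3(BJ)/def2-SVP in the gas phase stands at 7.9 kcal/mol above the complex of the two partners; O7-C1 is 1.96 Å long (bond order 0.31), C4-O2 is 1.94 Å long (0.31).

Set the two new bonds side by side there and ask which of them has come further. The computed bond orders say that at the transition state, O7-C1 and C4-O2 are about equally far along. And over the whole path, what is their order? Followed from one end to the other, along the path O7-C1 and C4-O2 change together.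

That leaves the height. The path itself has a 7.9 kcal/mol barrier in electronic energy above the complex of the two partners at B3LYP-D3(BJ)/def2-SVP in the gas phase. A second energy evaluation on the same geometries yields an 11.2 kcal/mol barrier in electronic energy above the complex of the two partners at ωB97M-V/def2-TZVP//B3LYP-D3(BJ)/def2-SVP in the gas phase.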